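Read the two reactants as drawn. The first, `N/N=C\N[CH:3]=[O:2]`, is a formyl group on nitrogen: C3 carries one hydrogen, the double bond to O2 and an amino nitrogen, and that nitrogen runs on into a carbon-nitrogen double bond whose far nitrogen bears a terminal amino group. The second, `C[CH3:1]`, is ethane, and C1 has nothing on it but a methyl group and hydrogens. The product is one molecule, `C[CH2:1][CH:3](N/C=N\N)[OH:2]`, with the ethyl group on C3 and a hydroxyl group where the carbonyl oxygen was.

Setting the two sides next to each other gives the bookkeeping. C3-C1 forms. O2-H1 forms. C1-H1 breaks. C3-O2 drops to a single bond. The four reacting atoms C1, H1, O2 and C3 make up a ring of four at the transition state.

What would a chemist say of this with the structures alone? The forecaster reasoned that ethane offers no help, since its bond to hydrogen was thought to be strong and nonpolar and its carbon was thought to have no lone pair or pi electrons to lend. The forecaster argued that the nitrogen on the carbonyl carbon should feed electrons into the carbonyl group and dull that carbon toward attack, while the same donation should make the oxygen somewhat readier to take a hydrogen. The forecaster thought that the small ring would force poor overlap. For these reasons it expected the climb to be very costly. On geometry, the forecaster reasoned that the bond from carbon to hydrogen would have to be stretched substantially before the oxygen could accept the hydrogen, so it expected the breaking bond to be further along than the forming oxygen-hydrogen bond.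

Now the saddle point itself. The calculation gives 2.13 Å for C3-C1 and 1.25 Å for O2-H1 and 1.46 Å for C1-H1 at the transition state. On the forming bond to oxygen: the forecast of 1.25 Å for O2-H1 is exactly the calculated value and counts as a hit. On the breaking bond of ethane: the forecast of 1.45 Å for C1-H1 is 0.01 Å shorter than the calculated value and counts as a hit.

Lengths alone do not say how far a bond has changed, and for that bond orders are needed; by bond order is meant the Wiberg bond order in the IAO basis, by charge the IAO charge, at B3LYP-D3(BJ)/def2-SVP on the data set's geometries. On each bond's share: C1-H1 stands at 70% of its change in bond order at the transition state, and O2-H1 stands at 41% of its change in bond order. On these two bonds to hydrogen: the blind forecast that C1-H1 would be further along than O2-H1 at the transition state holds: at the transition state, C1-H1 is further along than O2-H1. For the new carbon-carbon bond, C3-C1 stands at 38% of its change in bond order at the transition state, and at the transition state, C3-C1 is less advanced than C1-H1. The carbonyl bond shows a C3-O2 bond order of 1.16 at the transition state. Over the whole ring, on average the three forming and breaking bonds stand at 50% of their change in bond order, and the transition state is central.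

How is the charge spread over the four atoms? The calculation puts a charge of -0.48 e on C1 at the transition state and a charge of 0.34 e on H1. On the carbonyl side it gives a charge of -0.61 e on O2 and a charge of 0.32 e on C3.

That leaves the energies. A word on conventions: energies are given in electronic energy at B3LYP-D3/TZVP in the gas phase, unless something else is named, and a barrier is counted from the separate reactants, each as the data set optimised it on its own. The energies are the RGD1 data set's own, at B3LYP-D3/TZVP; the set assigned the saddle point to this reaction with a trained classifier and reports no path followed from it at a DFT level; bond orders and charges are ours, at B3LYP-D3(BJ)/def2-SVP on the data set's geometries. How high is the climb? The calculation gives a barrier in electronic energy at B3LYP-D3/TZVP in the gas phase (above the separate reactants, each as the data set optimised it on its own) that comes to 80.2 kcal/mol. On the barrier: the blind forecast of 75.0 kcal/mol for the barrier in electronic energy at B3LYP-D3/TZVP in the gas phase (above the separate reactants, each as the data set optimised it on its own) lies 5.2 kcal/mol under the calculated value. How do the two sides compare? The calculation gives a reaction energy of 2.6 kcal/mol in electronic energy at B3LYP-D3/TZVP in the gas phase (between the molecules of the two sides, each as the data set optimised it on its own). For the way back, from the alcohol to ethane and the formyl compound, it gives a reverse barrier in electronic energy at B3LYP-D3/TZVP in the gas phase (above the product as the data set optimised it on its own) that comes to 77.6 kcal/mol.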